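How high is the barrier of the step `C[S@:4](=O)[O:8][CH2:3][C:6](c1ncco1)=[CH2:2]>>C[S@@:4](=O)([CH2:2][C:6](c1ncco1)=[CH2:3])=[O:8]`, and how far does that number differ from one level of theory to the next?

Start with the groups on and next to the reacting atoms. S4 carries a methyl group and a doubly bonded oxygen, and its third neighbour is O8. O8 is bonded to the methylene carbon C3, and C3 is joined to C6. C6 carries a five-membered ring with one nitrogen and one oxygen in it, and a double bond to the methylene end C2. On the right-hand side, S4 holds two doubly bonded oxygens, the methyl group and C2, and C3 has become the methylene end.

The step drawn here, read from left to right, is a [2,3] rearrangement of an allyl sulfinate to an allyl sulfone.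

Which bonds must change? C2-S4 forms and C3-O8 breaks. C6-C3 rises to a double bond, C2-C6 drops to a single bond, and O8-S4 rises to a double bond. At the saddle point, the reacting atoms C2, C6, C3, O8 and S4 form a ring of five atoms.

The saddle point and the minima on both sides come from an optimisation at B3LYP-D3(BJ)/def2-SVP. Every other level is a single point on those same structures. Three questions are open. What does each of the other levels do to the barrier? How high is the barrier at each level? And which sign does the reaction energy carry at each level?

The setting, unless another is named: electronic energy, B3LYP-D3(BJ)/def2-SVP, the gas phase; a barrier is measured from the reactant at its lowest located minimum.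

The shifts come ahead of the barriers. To begin, going from B3LYP-D3(BJ)/def2-SVP to M06-2X/def2-TZVP//B3LYP-D3(BJ)/def2-SVP, in electronic energy in the gas phase, moves the barrier, counted from the reactant at its lowest located minimum, by 0.1 kcal/mol, which counts as about the same. Two levels remain, with a functional in common and different basis sets. Going from B3LYP-D3(BJ)/def2-SVP to ωB97X-D/6-311+G(d,p)//B3LYP-D3(BJ)/def2-SVP, in electronic energy in the gas phase, raises the barrier, counted from the reactant at its lowest located minimum, by 2.1 kcal/mol. For the remaining level, going from B3LYP-D3(BJ)/def2-SVP to ωB97X-D/def2-TZVP//B3LYP-D3(BJ)/def2-SVP, in electronic energy in the gas phase, lowers the barrier, counted from the reactant at its lowest located minimum, by 1.9 kcal/mol.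

The barriers themselves stand in the same order of levels, opening with the level of the optimisation. In the calculation, one set of structures, the saddle point and the minima on both sides as optimised at B3LYP-D3(BJ)/def2-SVP, gives a barrier in electronic energy above the reactant at its lowest located minimum in the gas phase of 34.9 kcal/mol at B3LYP-D3(BJ)/def2-SVP, 35.0 kcal/mol at M06-2X/def2-TZVP, 37.0 kcal/mol at ωB97X-D/6-311+G(d,p) and 33.0 kcal/mol at ωB97X-D/def2-TZVP.

Now the reaction energies, read from the allyl sulfinate on the left to the allyl sulfone on the right, again in the same order of levels. The calculation opens with a reaction energy of 1.3 kcal/mol at B3LYP-D3(BJ)/def2-SVP in the gas phase, in electronic energy, between the reactant and the product, each at its lowest located minimum. Next stands a reaction energy of -12.5 kcal/mol at M06-2X/def2-TZVP//B3LYP-D3(BJ)/def2-SVP in the gas phase, in electronic energy, between the reactant and the product, each at its lowest located minimum. Then comes a reaction energy of -4.7 kcal/mol at ωB97X-D/6-311+G(d,p)//B3LYP-D3(BJ)/def2-SVP in the gas phase, in electronic energy, between the reactant and the product, each at its lowest located minimum. The sequence closes with a reaction energy of -16.1 kcal/mol at ωB97X-D/def2-TZVP//B3LYP-D3(BJ)/def2-SVP in the gas phase, in electronic energy, between the reactant and the product, each at its lowest located minimum.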